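`C[Si](C)(C)C[N+:3](=[CH2:9])[CH-:1]/[CH:7]=[CH:6]/C>>C[Si](C)(C)C[N:3]1[CH2:9][C@@H:6](C)[CH:7]=[CH:1]1`

`C/[CH:6]=[CH:7]/[CH-:1][N+:3](c1ccc(C#N)cc1)=[CH2:9]>>C[C@H:6]1[CH2:9][N:3](c2ccc(C#N)cc2)[CH:1]=[CH:7]1`

The pair shown is made of two reactions of a single class: each time, from left to right as drawn, a 1,5-electrocyclisation of a C-vinyl azomethine ylide.

One group separates the two: the substituent on N3 is a (trimethylsilyl)methyl group in the (trimethylsilyl)methyl member and a 4-cyanophenyl group in the 4-cyanophenyl member. Each left-hand side is an open-chain azomethine ylide. N3 carries the positive charge and a double bond to the methylene carbon C9, and C1, drawn with the negative charge, links N3 to a vinyl unit, C7=C6, with a methyl group on C6. Each right-hand side is a neutral five-membered ring with one nitrogen and one carbon-carbon double bond. The ring runs N3, C9, C6, C7, C1 and back to N3.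

The new bond is C9-C6, which closes the ring, and no bond is lost outright. C1-C7 rises to a double bond, while N3-C9 and C7-C6 each drop to a single bond. The changed group stands directly on N3 on both sides, and N3 is an atom whose bonds change. In the (trimethylsilyl)methyl member, the silicon stands on the methylene carbon attached to N3. In the 4-cyanophenyl member, the cyano group stands para to N3 on the benzene ring.

What is compared throughout is the electronic reaction energy at B3LYP-D3(BJ)/def2-SVP; a difference of 1.0 kcal/mol or less is too close to call; above that, the lower reaction energy is the more negative or less positive one; the same structures, those optimised in the gas phase, are used in both media; right-hand side less left-hand side, taken between the reactant and the product, each at its lowest located minimum: that is either member's reaction energy.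

In the gas phase, -32.5 kcal/mol is computed as the reaction energy of the (trimethylsilyl)methyl member, -45.1 kcal/mol as that of the 4-cyanophenyl member: the 4-cyanophenyl member is lower in reaction energy by 12.6 kcal/mol.

The (trimethylsilyl)methyl member has a reaction energy of -31.1 kcal/mol in a conductor-like polarizable continuum model of acetonitrile, the 4-cyanophenyl member one of -46.5 kcal/mol; the 4-cyanophenyl member's reaction energy is the lower of the two, by 15.4 kcal/mol.

The difference, the 4-cyanophenyl member's reaction energy less the (trimethylsilyl)methyl member's, is what a formal exchange would cost or give: the 4-cyanophenyl member's reaction forwards together with the (trimethylsilyl)methyl member's backwards.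

As the medium changes, the (trimethylsilyl)methyl member's reaction energy shifts by +1.4 kcal/mol, the 4-cyanophenyl member's by -1.4 kcal/mol; the difference was -12.6 kcal/mol and becomes -15.4 kcal/mol: a change of 2.8 kcal/mol.

From 112 reactions of this class 154 pairs were formed and counted: the median sizes are 1.5 kcal/mol for the shift of a reaction energy and 0.7 kcal/mol for the change of a difference; in eight pairs out of ten the change stays at 1.6 kcal/mol or less; a lower member is named in the gas phase in 132 pairs; in the conductor-like model of acetonitrile that member stays lower in 118, gives way in 1, and the call is too close in 13; the pairs counted for the class include this pair.

If a pair is a new one of this class, the difference in the conductor-like model of acetonitrile can be put equal to the one in the gas phase, a rule that is off by 1.6 kcal/mol or less eight times out of ten; the lower member stays the lower in 118 of 132 pairs that can be ranked; single reaction energies are shifted at least twice as much, 1.5 kcal/mol against 0.7 kcal/mol in the median; agreement between the two settings is counted; the accuracy of the continuum model is a separate matter.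

Held against that rule, this pair's difference changes by 2.8 kcal/mol, outside the rule's 1.6 kcal/mol; the 4-cyanophenyl member stays the lower member, in the gas phase and in the conductor-like model of acetonitrile.

How often such an estimate holds was counted on some computed cases of the class; for further cases it may hold less often.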